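`O=C(C(F)(F)F)[C@:9]1(C(F)(F)F)[CH2:5][C:3](=O)[O:8]1>>O=[C:3]=[CH2:5].O=C(C(F)(F)F)[C:9](C(F)(F)F)=[O:8]`

`CC(C)C[C@:9]1(C(F)(F)F)[CH2:5][C:3](=O)[O:8]1>>CC(C)C[C:9](C(F)(F)F)=[O:8].O=[C:3]=[CH2:5]`

The two reactions shown share their class: either one, taken from left to right as drawn, is a [2+2] cycloreversion of a beta-lactone to a ketene and a carbonyl compound.

Both left-hand sides hold a four-membered ring of C3, C5, C9 and O8: C3 carries a carbonyl oxygen, C5 is a methylene, O8 links C3 to C9, and C9 bears a trifluoromethyl group. Both right-hand sides hold two separate molecules: ketene, which contains C3 and C5, and a carbonyl compound in which C9 and O8 make up the carbonyl group. The ring is gone on the right. In both reactions C5-C9 and O8-C3 are lost. C5-C3 rises to a double bond, and C9-O8 rises to a double bond.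

One group differs, and it stands on C9, an atom whose bonds change. In the trifluoroacetyl member C9 bears a trifluoroacetyl group, a further carbonyl carbon with its own trifluoromethyl group. In the isobutyl member C9 bears an isobutyl group, joined to C9 through its methylene carbon. On the right-hand side the group is still on C9, now the carbon of the new carbonyl group. The carbonyl compound of the trifluoroacetyl member has two carbonyl groups bonded to each other through their carbons, each with a trifluoromethyl group. That of the isobutyl member has one carbonyl group, with the isobutyl and trifluoromethyl groups on C9. Ketene carries neither group.

Neither the kind of energy nor the medium changes: each number is an electronic reaction energy in the gas phase; a difference of 1.0 kcal/mol or less is too close to call; above that, the lower reaction energy is the more negative or less positive one; right-hand side less left-hand side, taken between the separate, relaxed molecules of the two sides: that is either member's reaction energy; at neither level is a structure relaxed again: reactants and products stand as optimised at B3LYP-D3(BJ)/def2-SVP.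

At B3LYP-D3(BJ)/def2-SVP the reaction energy of the trifluoroacetyl member is 37.5 kcal/mol and that of the isobutyl member 32.1 kcal/mol; the isobutyl member's reaction energy is the lower of the two, by 5.4 kcal/mol.

Taken at ωB97M-V/def2-TZVP, the reaction energy is 37.3 kcal/mol in the trifluoroacetyl member's case and 32.0 kcal/mol in the isobutyl member's, so that the isobutyl member lies 5.3 kcal/mol lower.

The isobutyl member's reaction energy less the trifluoroacetyl member's equals the energy of an exchange on paper, in which the isobutyl member's reaction runs forwards and the trifluoroacetyl member's backwards.

The trifluoroacetyl member's reaction energy shifts by -0.2 kcal/mol between B3LYP-D3(BJ)/def2-SVP and ωB97M-V/def2-TZVP; the isobutyl member's shifts by -0.1 kcal/mol; the difference between the two changes by 0.1 kcal/mol, from -5.4 kcal/mol to -5.3 kcal/mol.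

From 138 reactions of this class 170 pairs were formed and counted: the median sizes are 1.0 kcal/mol for the shift of a reaction energy and 0.8 kcal/mol for the change of a difference; in eight pairs out of ten the change stays at 1.4 kcal/mol or less; for the 136 pairs that can be ranked at B3LYP-D3(BJ)/def2-SVP, the ranking at ωB97M-V/def2-TZVP is the same in 126, reversed in none and too close to call in 10; the pairs counted for the class include this pair.

If a further pair from the class is to be judged, no correction is applied: the difference at B3LYP-D3(BJ)/def2-SVP is taken over at ωB97M-V/def2-TZVP, and eight times out of ten that misses by 1.4 kcal/mol or less; in 126 of the 136 ranked pairs the lower member stays the same; for a single reaction energy the median shift is 1.0 kcal/mol: above a difference's 0.8 kcal/mol, yet under twice that; agreement between the two settings is counted; the accuracy of either level is a separate matter.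

For this pair the rule is off by 0.1 kcal/mol, a miss within the 1.4 kcal/mol that covers eight pairs in ten; and the isobutyl member keeps the lower reaction energy from B3LYP-D3(BJ)/def2-SVP to ωB97M-V/def2-TZVP.

How often such an estimate holds was counted on some computed cases of the class; for further cases it may hold less often.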